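Look at the structures: `c1(C)n[n:2]c2ccc(cc2c1C)C(NC1CN(C1)c1cccc(F)n1)=O.c1cc([CH2:8][Br:3])ccc1F>>c1(C(NC2CN(c3nc(ccc3)F)C2)=O)cc2c(c(C)n[n+:2]([CH2:8]c3ccc(cc3)F)c2cc1)C.[Br-:3]`. The change drawn is a halide displacement at carbon by a pyridine-type ring nitrogen.

First, the forecaster pictured N2 using its in-plane lone pair to attack C8 from the back, with bromide leaving in the same act. How high should the barrier be? The forecaster reasoned that two neutral partners would turn into a cation and a bromide ion. It reasoned that only the attraction within that pair would pay for the separation of charge. The forecaster expected the benzylic position to help, since the ring would conjugate with a nearly planar C8. Bromide should be a good leaving group, and the para fluorine should change little. Against this, the forecaster judged N2 a rather weak nucleophile, since the neighbouring ring nitrogen and the fused ring would reduce its basicity. The forecaster assumed that the amide would also withdraw some electron density. From these points the forecaster inferred a single figure for the barrier.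

What of the lengths? The forecaster expected C8-Br3 to be clearly stretched at the saddle point. It reasoned that charge would have to develop at a short distance between N2 and C8. The forecaster inferred one length for each bond.

Now read the drawing yourself. On the left, N2 is a ring nitrogen next to a second ring nitrogen, and C8 is the methylene carbon carrying bromine. On the right, N2 carries a positive charge and bromine stands alone as bromide. Two bonds change: N2-C8 forms and C8-Br3 breaks.

OrbMol v2 (a neural network potential) produced energies and structures. Now, the zero is the complex of both partners, in gas-phase electronic energy, save where noted. How large is the barrier, then? The computation returns a 34.9 kcal/mol barrier. The blind forecast of 22.0 kcal/mol for the barrier was 12.9 kcal/mol too low. The path began from a single starting conformer.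

Next comes the geometry. GFN2-xTB yielded charges and Wiberg bond orders. Take the new bond, and for scale you have N2-C8 at 1.49 Å at the end of the path. The saddle point carries an N2-C8 bond order of 0.46 at the saddle, with N2-C8 measuring 1.91 Å in the transition structure. The guess of 2.05 Å for N2-C8 ended up 0.14 Å too long.

And the bond that breaks? For scale, you have a C8-Br3 length of 1.96 Å at the reactant end of the path. The optimised saddle point carries a C8-Br3 bond order of 0.34 in the transition state, with C8-Br3 measuring 2.61 Å at the saddle. The guess of 2.52 Å for C8-Br3 came out 0.09 Å too short. The potential imitates ωB97M-V/def2-TZVPD.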